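Exam question: how far along its path does the saddle point of this step lie, and where does that place the step among others of its class?

At the reactant end of the path, with every bond still as drawn, the molecule is `[N-]=[N+]=Nc1ccc(C2CCCC2)cn1`. The step, with labels on the reacting atoms, is `c1c[c:6]([N:9]=[N+:2]=[N-:1])[n:7]cc1C1CCCC1>>c1c[c:6]2[n:9][n:2][n:1][n:7]2cc1C1CCCC1`. The step drawn here, read from left to right, is an azide-tetrazole ring closure.

The reactant holds one six-membered pyridine ring of five carbons and one nitrogen. That nitrogen is N7. It carries no substituent and is bonded to two ring carbons, one of which is C6. C6 bears the azide group through N9, so the chain runs from C6 through N9 and N2 to the terminal N1. As drawn, N2 carries the formal positive charge and N1 the formal negative charge. N7 and the azide group therefore sit on neighbouring ring atoms, and N1 is the end of the chain.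

The other ring neighbour of C6 is a carbon bearing hydrogen, and the next ring carbon also bears hydrogen. The ring carbon beyond that carries a cyclopentyl group, a saturated ring of five carbons, attached through one of them. The last ring carbon bears hydrogen and closes the ring back to N7. The cyclopentyl group thus stands three ring bonds from C6, whichever way round one counts, and sits on none of the reacting atoms.

The product as drawn is `c1c[c:6]2[n:9][n:2][n:1][n:7]2cc1C1CCCC1`, and it carries no formal charges. It holds a five-membered ring of four nitrogens and one carbon, fused to the six-membered ring, and the cyclopentyl group stays where it was. The members of the new ring are C6, N9, N2, N1 and N7, and the two rings share C6 and N7.

One new bond forms, N7-N1, and that closes the ring. No bond breaks. N7 ends up bonded to three atoms: its two ring carbons and N1. C6-N9 gains double-bond character, and N9-N2 loses double-bond character. The link from N2 to N1 stays in place as part of the new ring.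

How far a bond has come means the share that it has made of its change in Wiberg bond order between the path's two ends; energies are electronic, at B3LYP-D3(BJ)/def2-SVP, in the gas phase, counted from the minimum at the reactant end of the path. 20.3 kcal/mol up to the saddle point, +0.6 kcal/mol from end to end of the path. At the saddle point N7-N1 measures 1.99 Å (bond order 0.44). 36%: so far the forming bond has come at the saddle point; over 382 steps of the class, computed alike, the median is 36%, and the middle eight tenths run from 23% to 39%: this step lies inside that span. These steps split at their median reaction energy, +0.9 kcal/mol: the half with the lower reaction energies has its saddle points at a median of 25%, the other half at 38%: in this class the bonds have come less far at the saddle points of the steps with the lower reaction energies; this step is of the half with the lower reaction energies. Beside two other classes computed alike, from the most downhill on, each with its median reaction energy and the median of how far the bonds have come at its saddle points: a Diels-Alder reaction with an alkyne as the dienophile, 78 steps: -54.9 kcal/mol, 29%; a loss of carbon dioxide from a beta-lactone ([2+2] cycloreversion to an alkene), 142 steps: -14.7 kcal/mol, 59%; this step's class, 382 steps: +0.9 kcal/mol, 36%. In this step's class the bonds have come within 13 points of the class's median in eight of ten or more of the steps: so much to allow for on a next step of the class; less far the lower that next step's reaction energy. With the geometries unchanged, a better level, ωB97M-V/def2-TZVP, gives this step a reaction energy of -5.3 kcal/mol. In electronic energy the step is therefore downhill, not uphill. At ωB97M-V/def2-TZVP the median reaction energy for this step's class would be about -5 kcal/mol in place of +0.9 kcal/mol, so over half of the steps counted for it are downhill, not uphill.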